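A: The drawing first: `[OH:8][C@]1(COc2cc(cc(c2C1=O)O)OC)Cc1ccc(OC)cc1.N(c1cc[n+:7]([C:4](=O)C)cc1)(C)C.C(C(C)C)(=O)[O-:5]>>COc1ccc(cc1)C[C@@]1(COc2cc(cc(c2C1=O)O)OC)[O:8][C:4](C)=O.[OH:5]C(C(C)C)=O.[n:7]1ccc(N(C)C)cc1`.

B: What can be read off it?

A: On the left stand three partners. The substrate has a tertiary hydroxyl group, O8 bearing H8, on a ring carbon next to a ketone. The acetyl group has its carbon C4 bonded to the ring nitrogen N7 of a cation with a dimethylamino group. The isobutyrate anion carries O5. On the right, O8 bears the acetyl group, O5 bears the former H8, and N7 belongs to a neutral pyridine ring. In kind, the step is an acyl transfer from an acyl pyridinium ion to an alcohol, with a carboxylate taking the proton.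

B: Which bonds change?

A: O8-C4 and H8-O5 form. C4-N7 and O8-H8 break.

B: Who reasoned about this blind?

A: The forecaster had the drawings, the bonds that change, the method and the questions, but no number. The forecaster pictured a tight ion pair of the carboxylate and the cationic acyl unit. It thought electrostatics would strongly stabilise that pair. The forecaster reasoned that this stabilisation would weigh on the barrier.

B: And what would help the step?

A: The forecaster judged the acyl pyridinium a very good electrophile. It expected the dimethylamino donor to temper that somewhat. The carboxylate should make the alcohol far more nucleophilic. The forecaster reasoned that neutral products would help as well.

B: What pulls the other way?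

A: The adjacent carbonyl should lower the nucleophilicity of O8 a little. The forecaster expected the approach of a tertiary centre to C4 to cost energy. The forecaster concluded with one figure for the barrier from these reasons.

B: And the transition state?

A: The forecaster reasoned that pyridine would be a good leaving group once the oxygen had added. C4-N7 should then be clearly stretched. The forecaster argued that the developing alkoxide would need neutralising in the gas phase. O8-H8 should therefore be strongly elongated, with the proton close to shared between the two oxygens.

B: Now the calculation. What stands behind it?

A: The origin of the coordinates and energies is OrbMol v2, which is a neural network potential. The potential approximates ωB97M-V with def2-TZVPD. Each electronic energy includes a correction from a small network trained on similar steps at the potential's target DFT level. Energies are gas-phase electronic energy, counted from the starting minimum; at the reactant end the molecules lie together as a single complex.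

B: How high is the step?

A: The calculation arrives at a barrier that comes to 5.7 kcal/mol. The blind guess of 13.0 kcal/mol for the barrier was 7.3 kcal/mol too high. The start is one located arrangement of the partners, in one conformer, which need not be the lowest.

B: And the two sides compared?

A: The step has a reaction energy of -15.2 kcal/mol between the two end minima, the products lying together as one complex.

B: Take the new carbon-oxygen bond.

A: The saddle point has an O8-C4 separation of 2.07 Å at the saddle point, and the product has an O8-C4 distance of 1.37 Å at the product end of the path. Bond orders are Wiberg values, taken from GFN2-xTB. The calculation assigns a bond order of 0.27 for O8-C4 at the saddle point.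

B: What of H8-O5?

A: The optimised saddle point shows H8-O5 measuring 1.04 Å in the transition structure and a bond order of 0.67 for H8-O5. The product has H8-O5 of length 0.98 Å in the path's last minimum.

B: C4-N7?

A: The computed saddle point carries a bond order of 0.84 for C4-N7 at the saddle point. The reactant has C4-N7 measuring 1.47 Å at the path's reactant end, and the transition state has C4-N7 measuring 1.52 Å at the saddle point. The guess of 1.75 Å for C4-N7 proved 0.23 Å too long.

B: And O8-H8?

A: The computed geometry has a bond order of 0.16 for O8-H8. The reactant has an O8-H8 separation of 1.00 Å at the path's start, and the transition state has O8-H8 at 1.49 Å at the transition state. The guess of 1.25 Å for O8-H8 lay 0.24 Å too short. Zero-point energy is missing from the electronic energies, and a hydrogen moves in this step. At the end of this path the pyridine has left the carbon; a shallow tetrahedral adduct on the way is not ruled out at the reference level.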